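The pyrazole ring, the chlorophenyl group on its nitrogen, the benzene ring carrying the sulfonamide and every bond of the molecule stay the same on both sides of the step, and one drawing serves for the start and the end: `NS(=O)(=O)c1ccc(-c2n(-c3ccc(Cl)cc3)n[c:4]([C:5](=[O:3])[N:7]([CH:2]3CC3)[CH3:6])[cH:1]2)cc1`. The step is a turn about the carbon-nitrogen bond of a tertiary amide. The axis is C5-N7, which joins the carbonyl carbon C5, itself bonded to the pyrazole carbon C4, to N7, which carries the methyl carbon C6 and the cyclopropyl ring through C2. The neural network potential OrbMol v2 supplied both geometries and energies.

A blind forecast came first; it saw the drawing, the kind of step and a note on the starting form, and no number. The forecaster treated C5-N7 as an amide bond with partial double-bond character, took the barrier to be mainly the cost of breaking the donation of the nitrogen lone pair into the carbonyl, and placed a dialkyl amide on an aromatic ring below a simple aliphatic one, as the pyrazole conjugated with the carbonyl and competed with the nitrogen. Crowding between the nitrogen substituents and the ring at C4 and C1 was judged to lift the outset relative to the top, and the gas phase to remove the stabilisation that polar surroundings lend the planar amide. Against these, the electron-poor ring with its aryl sulfonamide and chlorophenyl groups was given a small opposing push through stronger demand on the nitrogen, while the cyclopropyl group was thought to weaken donation a little. For the two ends, the forecaster noted that the larger group normally preferred the oxygen side, which favoured the finish, with cyclopropyl beside O3 and the methyl facing the ring. Yet cyclopropyl seemed compact, able to tilt perpendicular to the amide plane and to touch the ring nitrogen lone pair with its methine hydrogen, which left the two forms nearly equal, with a very slight rise. At the top, the lost conjugation was taken to stretch C5-N7 and to pyramidalise the nitrogen.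

Counting starts at the starting minimum, with gas-phase electronic energy. The computation returns a barrier of 14.1 kcal/mol. The barrier is that of a single initial conformer. The forecast of 15.0 kcal/mol for the barrier ended up 0.9 kcal/mol too high. The step ends 4.3 kcal/mol above its start, which leaves 9.8 kcal/mol for the reverse step. For the end minus the start the guess came to 0.3 kcal/mol, 4.0 kcal/mol too low. OrbMol v2 stands in for ωB97M-V with def2-TZVPD. At the outset C6 stands on the side of O3, and at the finish C2 does. Two angles trace the turn about the axis. The dihedral angle O3-C5-N7-C6 goes from about 5° at the outset to 68° at the top and to about 160° at the finish. The torsion angle O3-C5-N7-C2 moves from about -170° at the outset to -59° at the top and to about -5° at the finish. At the top C6 and C2 straddle the carbonyl plane and lean toward O3. The bond lengths at the carbonyl carbon and the geometry at N7 come next. C5-N7 reads 1.44 Å at the top, against 1.37 Å at the outset and 1.36 Å at the finish. For the axis at the saddle point the guess was 1.45 Å, 0.01 Å too long. The total of the bond angles around N7 goes from 360° at the outset to about 335° at the top and to 359° at the finish. C5-O3 goes from 1.22 Å at the outset to 1.20 Å at the top and to 1.22 Å at the finish. Attention then passes to the neighbours of the axis. A turn about C5-C4 comes with the motion. At the top the tilt about C5-C4, counted from flat, comes to about 5°; it is about 55° at the outset and about 50° at the finish. The group joined through N7-C2 turns as well. The account closes with the second path about this axis. Only one of the two paths over the top was followed.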